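Note to self, ketene plus aldehyde. Read the drawings before anything else. In `CS[CH:2]=[C:3]=O` a methylthio group sits on C2, C2 is doubly bonded to C3, and C3 carries the terminal oxygen. In `CC(C)(C)OC[CH:7]=[O:8]` the aldehyde carbon C7 carries a tert-butoxymethyl group and is doubly bonded to O8. Two new bonds are needed: C2-C7 forms and C3-O8 forms. C2-C3 drops to a single bond, and C7-O8 drops to a single bond. The product is a lactone with a four-membered ring. The methylthio group stays on C2 and the tert-butoxymethyl group stays on C7, and these two carbons end up as ring neighbours. So each lactone has its two groups on adjacent ring carbons, and the drawings allow two relative arrangements. Both arrangements come from the same molecules through the same bond changes, and the paths go by the name of the product: `CS[CH:2]=[C:3]=O.CC(C)(C)OC[CH:7]=[O:8]>>CS[C@H:2]1[C:3](=O)[O:8][C@@H:7]1COC(C)(C)C` is the trans lactone path and `CS[CH:2]=[C:3]=O.CC(C)(C)OC[CH:7]=[O:8]>>CS[C@H:2]1[C:3](=O)[O:8][C@H:7]1COC(C)(C)C` is the cis lactone path.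

What can be reasoned from these structures alone? The forecaster pictured O8 reaching for C3 with C7 swinging in toward C2 only later. It reasoned that this crossed approach would bring the two groups to the same face of the ring. The forecaster thought that the trans path would need the aldehyde to turn its substituent toward the methylthio group during the oxygen-led stage. That twist would cost some energy. The methylthio group was thought to repel the ether-bearing chain only weakly in the cis transition state. The tert-butoxy group would stand one carbon removed from the ring and would do little against the cis arrangement. The forecaster expected that the cis lactone path would have the lower barrier.

Energies are given in electronic energy at ωB97M-V/def2-TZVP//B3LYP-D3(BJ)/def2-SVP in the gas phase, unless something else is named, and a barrier is counted from the separated molecules. The blind forecast that the cis lactone path would have the lower barrier does not hold: the barrier in electronic energy above the separated molecules at ωB97M-V/def2-TZVP//B3LYP-D3(BJ)/def2-SVP in the gas phase on the cis lactone path, 20.5 kcal/mol, and that on the trans lactone path, 21.0 kcal/mol, are about the same.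

Now the saddle points themselves, one product at a time. Bond orders are Wiberg bond orders in the IAO basis, at B3LYP-D3(BJ)/def2-SVP. Start with the trans lactone. The optimised structure has 2.47 Å for C2-C7 and 1.71 Å for C3-O8 at the transition state of the trans lactone path. In terms of bond order, C2-C7 has covered 23% of the way to its product bond order, and C3-O8 has covered 47% of the way to its product bond order.

Now the cis lactone. Its saddle point has 2.27 Å for C2-C7 and 1.87 Å for C3-O8 at the transition state of the cis lactone path. Bond orders again: C2-C7 has covered 29% of the way to its product bond order, and C3-O8 has covered 35% of the way to its product bond order.

Put the two paths next to each other: the barrier in electronic energy above the separated molecules at ωB97M-V/def2-TZVP//B3LYP-D3(BJ)/def2-SVP in the gas phase of the trans lactone path and that of the cis lactone path lie 0.5 kcal/mol apart, which counts as about the same. The cis lactone path and the trans lactone path lie too close to name a winner.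

What still differs is the shape of the two saddle points. For the forming carbon-carbon bond, C2-C7 at the transition state of the trans lactone path, 2.47 Å, is longer than that bond at the transition state of the cis lactone path, 2.27 Å. Turning to the carbon-oxygen bond, C3-O8 at the transition state of the trans lactone path, 1.71 Å, is shorter than that bond at the transition state of the cis lactone path, 1.87 Å. Bond-order shares give a second view of the same pair. The share of its change in bond order that C2-C7 has made at the transition state of the cis lactone path, 29%, is larger than that at the transition state of the trans lactone path, 23%. The share of its change in bond order that C3-O8 has made at the transition state of the cis lactone path, 35%, is smaller than that at the transition state of the trans lactone path, 47%.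

Where do the two saddle points stand along their paths? The transition state is early in both paths. With the lactones themselves set against the starting molecules, the reaction energy in electronic energy between the separate, relaxed molecules of the two sides at ωB97M-V/def2-TZVP//B3LYP-D3(BJ)/def2-SVP in the gas phase on the cis lactone path, -33.8 kcal/mol, and that on the trans lactone path, -33.5 kcal/mol, are about the same. One more look at the barriers: the barrier in electronic energy above the separated molecules at B3LYP-D3(BJ)/def2-SVP in the gas phase on the cis lactone path, 14.9 kcal/mol, and that on the trans lactone path, 14.9 kcal/mol, are about the same.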